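`Fc1ccccc1[C:3](=[CH2:9])[N-:8][N+:6]#[C:5]c1ccccc1>>Fc1ccccc1[C:3]1=[N:8][N:6]=[C:5](c2ccccc2)[CH2:9]1`

`c1ccc([C:5]#[N+:6][N-:8][C:3](c2cccnc2)=[CH2:9])cc1>>c1ccc([C:5]2=[N:6][N:8]=[C:3](c3cccnc3)[CH2:9]2)cc1`

Taken from left to right as drawn, the one reaction is a 1,5-electrocyclisation of an N-vinyl nitrile imine and so is the other.

The single change between the two structures is the group on C3: a 2-fluorophenyl group in the 2-fluorophenyl member, a 3-pyridyl group in the 3-pyridyl member. On the left-hand side of each reaction stands an open chain: a methylene end at C9, then C3, then N8 with a formal negative charge, N6 with a formal positive charge, and C5 with its phenyl group at the other end. The right-hand side of each reaction is a five-membered ring with two adjacent nitrogen atoms and no formal charges. The right-hand side has one bond that the left-hand side lacks: C5-C9, the new bond, which joins the two ends of the chain. No pair of atoms bonded on the left-hand side is unbonded on the right-hand side. C3-C9 drops to a single bond, N8-C3 rises to a double bond, and C5-N6, triple on the left-hand side, is a double bond on the right-hand side. On both sides the changed group is bonded to C3 through a ring carbon, which places it directly on an atom whose bonds change and next to C9, one end of the new bond. The fluorine stands on the ring carbon adjacent to the carbon bonded to C3; the ring nitrogen of the 3-pyridyl group is separated from that carbon by one ring carbon.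

The structures of reactants and products were optimised once, in the gas phase, and both media use them; what is compared throughout is the electronic reaction energy at B3LYP-D3(BJ)/def2-SVP; reaction energies are ranked with their signs, the more negative being the lower, and not ranked at 1.0 kcal/mol or less apart; both reaction energies are defined alike: the difference between the reactant and the product, each at its lowest located minimum, with the left-hand side subtracted.

The reaction energies in the gas phase are -43.9 kcal/mol (the 2-fluorophenyl member) and -41.9 kcal/mol (the 3-pyridyl member), so that the 2-fluorophenyl member lies 2.0 kcal/mol lower.

For the reaction energy in a conductor-like polarizable continuum model of acetonitrile the calculation returns -46.7 kcal/mol for the 2-fluorophenyl member and -45.1 kcal/mol for the 3-pyridyl member; the 2-fluorophenyl member's reaction energy is the lower of the two, by 1.6 kcal/mol.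

On paper, the 3-pyridyl member's reaction forwards and the 2-fluorophenyl member's backwards add up to an exchange, whose energy is the 3-pyridyl member's reaction energy less the 2-fluorophenyl member's.

Between the gas phase and the conductor-like model of acetonitrile the shifts in reaction energy are -2.8 kcal/mol for the 2-fluorophenyl member, -3.2 kcal/mol for the 3-pyridyl member; the difference was +2.0 kcal/mol and becomes +1.6 kcal/mol: a change of 0.4 kcal/mol.

The count for this class covers 86 pairs built from 59 reactions: this change of medium shifts a reaction energy by 3.5 kcal/mol and the difference within a pair by 0.5 kcal/mol, median sizes; in eight pairs out of ten the difference changes by at most 1.0 kcal/mol; of 54 pairs with a lower member in the gas phase, that member is still the lower in the conductor-like model of acetonitrile in 44, the other one in none, and the call is too close in 10; that count includes this pair.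

For one more pair from the class, take the difference as it stands in the gas phase and use that value in the conductor-like model of acetonitrile: eight pairs out of ten stay within 1.0 kcal/mol; of the 54 ranked pairs the ranking survives in 44; for a single reaction energy the median shift is 3.5 kcal/mol, two times the difference's 0.5 kcal/mol or more; the counts compare one setting with the other and give no verdict on the continuum model.

In this pair the difference changes by 0.4 kcal/mol, within the rule's 1.0 kcal/mol; the 2-fluorophenyl member stays the lower member, in the gas phase and in the conductor-like model of acetonitrile.

How often such an estimate holds was counted on some computed cases of the class; for further cases it may hold less often.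

With the geometries unchanged, a better level, ωB97M-V/def2-TZVP, gives gas-phase reaction energies of -54.5 kcal/mol for the 2-fluorophenyl member and -52.4 kcal/mol for the 3-pyridyl member.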